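Every bond stays where it is across this step, and the form at the finish carries the same drawing as the form at the outset. The origin of both geometries and energies is OrbMol v2, a neural network potential. We put compound P on the board, `c1cc2[c:2]([nH:6]1)[c:4]([cH:5]cc2)-[c:8]1[c:7](c2c(c(C)[cH:10]1)NC(C)(C)[C@H](O)C2)[Cl:3]`, with C4-C8 as its moving part, and beside it compound Q, `[c:12]1([Cl:15])ccc[cH:13][c:11]1-[c:14]1[n:16]n(c2c(Cl)c(OCC(=O)O)cc[c:17]12)C`, with C11-C14 as its moving part. In each the step is the passage of two linked aromatic rings through a common plane. Let us read the axes first. Each one is a single bond joining ring carbons, and each has a chlorine on a benzene ring, on the carbon beside the axis. The other ring is where they part: in compound P the axis lands on the benzene half of an indole, and in compound Q it lands on the pyrazole ring of an indazole.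

We start with compound P, whose chlorinated benzene ring is fused to a saturated ring holding a nitrogen. Next to the axis of compound P, C7 bears a chlorine, C10 bears a hydrogen, C2 belongs to a fused ring and C5 bears a hydrogen. The indole nitrogen, bonded to C2, carries H6, and C10 sits between C8 and the ring carbon bearing the methyl group. Going through the plane brings C2 of compound P past C10 and C5 past C7. We now have our pairs of atoms to watch across the axis. What does that passage cost? Gas-phase electronic energy is meant, measured from the starting form. We read off a barrier of 16.8 kcal/mol for compound P. One starting conformer of each molecule was followed. The end minus the start of compound P comes to 0.1 kcal/mol, and the two count as level. We turn to the geometry. The angle between the two ring planes of compound P reads 5° at the top, against about 65° at the outset and about 65° at the finish. The torsion angle C2-C4-C8-C7 of compound P measures 175° at the top. What happens on the edge carrying the indole nitrogen? Where C2 of compound P passes C10, H6···H10 closes to 1.63 Å at the top. And on the chlorine edge? At the top, where C5 of compound P meets C7, H5···Cl3 is down to 2.24 Å. Does the frame around the axis take part? C4-C8 of compound P moves from 1.49 Å through 1.50 Å at the top to 1.48 Å. The angle C5-C4-C8 of compound P is 123° at the outset, 122° at the top and 123° at the finish. The potential imitates ωB97M-V in def2-TZVPD.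

Now compound Q, where a chlorophenyl group sits on C14. Next to the axis of compound Q, C12 bears a chlorine, C13 bears a hydrogen, C17 belongs to a fused ring and N16 is bare. At the top C12 of compound Q faces N16 and C13 faces C17. The nitrogen bonded to N16 carries a methyl group. And the bill here? The profile gives a climb of 5.3 kcal/mol to the saddle point for compound Q. The end minus the start of compound Q is 0.0 kcal/mol, too little to call one the lower. The angle between the two ring planes of compound Q is about 55° at the outset, 0° at the top and about 55° at the finish. On the edge where C12 of compound Q faces N16, the closest contact at the top is Cl15···N16 at 2.87 Å. Each molecule has a single computed transition state here, and more may exist. Set side by side, which molecule pays the taller climb, the one whose chlorine meets a ring hydrogen or the one whose chlorine meets a ring nitrogen? The barrier of compound P is 11.5 kcal/mol higher than that of compound Q. Compound P carries a hydroxyl group and methyl groups on its saturated nitrogen ring, and compound Q carries another chlorine and a carboxymethoxy chain on its indazole. These molecules differ in more than the groups next to the axis.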